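Start with the groups at the reacting atoms, as drawn: `C/[CH:3]=[CH:4]/[O:9][B:5](C)C.C[CH:2]=[O:1]>>C[C@@H:3]([CH:4]=[O:9])[C@@H:2](C)[O:1][B:5](C)C`. As drawn, from left to right, this step is an aldol addition of a boron enolate to an aldehyde over a ring of six in which boron passes from the enolate's oxygen to the aldehyde's.

The left side holds two molecules. In the enolate `C/[CH:3]=[CH:4]/[O:9][B:5](C)C`, C3 and C4 share a double bond; C3 carries a methyl group and a hydrogen, and C4 carries a hydrogen and O9. The methyl group on C3 and O9 on C4 are drawn trans across that double bond. O9 is bonded to B5, and B5 bears two methyl groups. In the aldehyde `C[CH:2]=[O:1]`, C2 carries a methyl group and a hydrogen and is double-bonded to O1. The right side holds one molecule, `C[B:5](C)[O:1][C@H:2](C)[C@@H:3](C)[CH:4]=[O:9]`, which is an aldehyde with C4 as its carbonyl carbon and O9 as its carbonyl oxygen. Its C3 is bonded to C4, C2, a methyl group and a hydrogen. Its C2 carries a methyl group, a hydrogen and O1, and O1 is bonded to B5. C2 and C3 are both drawn as stereocentres. New on the product side are C3-C2 and B5-O1, and O9-B5 is gone. C3-C4 drops to a single bond, C4-O9 rises to a double bond, and O1-C2 drops to a single bond.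

Electronic energies in the gas phase are used throughout; the geometries come from B3LYP-D3(BJ)/def2-SVP and stay the same at both levels; reaction energies are differences between the separate, relaxed molecules of the two sides. From B3LYP-D3(BJ)/def2-SVP to B3LYP-D3(BJ)/def2-TZVP this step's reaction energy goes from -25.7 kcal/mol to -20.6 kcal/mol; the shift is +5.1 kcal/mol. Among the 54 steps counted for this class, shifts run from +3.9 kcal/mol to +5.6 kcal/mol in eight cases of ten, with a median of +4.9 kcal/mol; among those counted, this step lies inside that span. As to a further step of the class, the estimate of the reaction energy at B3LYP-D3(BJ)/def2-TZVP is the value at B3LYP-D3(BJ)/def2-SVP plus 4.9 kcal/mol, give or take 1.0 kcal/mol, as far as that span reaches from the median; the margin is on the shift between the two levels alone, not on how accurate either level is. For this step the rule yields -25.7 kcal/mol plus 4.9 kcal/mol, that is -20.8 kcal/mol, against -20.6 kcal/mol at B3LYP-D3(BJ)/def2-TZVP; 0.2 kcal/mol apart, inside the margin.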